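A forecaster working blind saw the two structures, the bonds that change, the level and the medium, and no number of the calculation. The reaction as drawn is `CCC(=O)[N-:4][N+:5](C)=[CH2:6].C[C:2]#[CH:1]>>CCC(=O)[N:4]1[N:5](C)[CH2:6][CH:1]=[C:2]1C`. The step drawn here, read from left to right, is a 1,3-dipolar cycloaddition of an azomethine imine to an alkyne. Partner A is `[CH2:6]=[N+:5](C)[N-:4]C(=O)CC`, which bears N4, N5 and C6, and partner B is `[CH:1]#[C:2]C`, which bears C1 and C2.

In partner A, N4 carries the propanoyl group and a formal negative charge, N5 carries a methyl group and a formal positive charge, and C6 is a methylene end joined to N5 by a double bond. In partner B, C1 is the terminal carbon of the triple bond and C2 carries a methyl group. Two bonds form, C6-C1 and N4-C2. The product holds a ring of five atoms. C6-N5 drops to a single bond, and the triple bond C1-C2 ends up as the ring double bond. The propanoyl group stays on N4, one methyl group stays on N5 and the other stays on C2.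

The forecaster reasoned that the propanoyl group would draw the negative charge of N4 into the carbonyl. It reasoned that N4 would then be a comparatively soft nucleophile. The forecaster expected the iminium carbon C6 to carry the larger frontier-orbital coefficient. It judged C1 to be the more exposed and more reactive end of partner B. The forecaster argued that the methyl group on C2 and the acyl group on N4 would stand in the way of N4-C2. The forecaster concluded that C6-C1 would be clearly further along at the transition state than N4-C2. It therefore expected an asynchronous structure with a noticeably longer nitrogen-carbon distance. The forecaster reasoned that an unactivated partner B and an amide-stabilised dipole would not add easily. The forecaster expected this strongly exothermic addition to have a central transition state. The forecaster pictured bond formation neither barely begun nor nearly complete at that point.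

The geometry of the saddle point comes next. The optimised structure has C6-C1 at 2.15 Å at the transition state; the forecast of 2.20 Å for C6-C1 turned out 0.05 Å too long, which counts as a hit. Across the forming ring stands N4-C2 at 2.46 Å; the forecast of 2.50 Å for N4-C2 turned out 0.04 Å too long, which counts as a hit. The finished ring has C6-C1 at 1.51 Å at the product end of the path and N4-C2 at 1.42 Å.

The next question is the height of the step. Unless something else is named, an energy here is an electronic energy at ωB97M-V/def2-TZVP on geometries from B3LYP-D3(BJ)/def2-SVP in the gas phase and a barrier is counted from the separated molecules. The calculation gives a barrier that comes to 13.7 kcal/mol in electronic energy above the separated molecules at ωB97M-V/def2-TZVP//B3LYP-D3(BJ)/def2-SVP in the gas phase. The blind forecast of 20.0 kcal/mol for the barrier in electronic energy above the separated molecules at ωB97M-V/def2-TZVP//B3LYP-D3(BJ)/def2-SVP in the gas phase turned out 6.3 kcal/mol too high. Beyond the saddle point comes a reaction energy that comes to -63.0 kcal/mol in electronic energy between the separate, relaxed molecules of the two sides at ωB97M-V/def2-TZVP//B3LYP-D3(BJ)/def2-SVP in the gas phase.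

The frontier orbitals of the two molecules are the next thing to look at. On one side stand the HOMO of partner A at -6.0 eV at B3LYP-D3(BJ)/def2-SVP and the LUMO of partner A at -1.7 eV at B3LYP-D3(BJ)/def2-SVP. On the other side stand the HOMO of partner B at -7.3 eV at B3LYP-D3(BJ)/def2-SVP and the LUMO of partner B at 1.3 eV at B3LYP-D3(BJ)/def2-SVP. The gap from the HOMO of partner B to the LUMO of partner A at B3LYP-D3(BJ)/def2-SVP, 5.6 eV, is smaller than the gap from the HOMO of partner A to the LUMO of partner B at B3LYP-D3(BJ)/def2-SVP, 7.3 eV.

There remains the look of the transition state, in its charges and its bonds. By bond order is meant the Wiberg bond order in the IAO basis, by charge the IAO charge, at B3LYP-D3(BJ)/def2-SVP. At the carbon terminus of partner A the path starts with a charge of -0.18 e on C6 at the reactant end of the path and reaches a charge of -0.13 e on C6 at the transition state. At the nitrogen terminus it starts with a charge of -0.40 e on N4 at the reactant end of the path and reaches a charge of -0.35 e on N4 at the transition state. Along the path the bonds change in one stage. Along the path C6-C1 changes before N4-C2. At the saddle point the two new bonds have reached a bond order of 0.34 for C6-C1 at the transition state and a bond order of 0.20 for N4-C2. The two bonds present from the start stand at a bond order of 1.43 for C6-N5 and a bond order of 2.53 for C1-C2. C6-C1 stands at 34% of its change in bond order, and N4-C2 stands at 19% of its change in bond order. On average the two forming bonds stand at 26% of their change in bond order, with a synchronicity of 0.72 at the transition state. The blind forecast that the transition state would be central does not hold: this is an early transition state.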